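`C[C:2]#[N+:5][N-:9][C:1](OC(F)(F)F)=[CH2:6]`

A methyl group sits on C2 and a trifluoromethoxy group on C1 in the reaction `C[C:2]#[N+:5][N-:9][C:1](OC(F)(F)F)=[CH2:6]>>C[C:2]1=[N:5][N:9]=[C:1](OC(F)(F)F)[CH2:6]1`. The step drawn here, read from left to right, is a 1,5-electrocyclisation of an N-vinyl nitrile imine. The reactant is an open chain in which C2, N5, N9, C1 and C6 stand in a row. C2 bears the methyl group and is joined to N5 by a triple bond. N5 carries a formal positive charge and N9 a formal negative charge, and a single bond joins these two nitrogens. Neither nitrogen bears a hydrogen or any substituent outside the chain. N9 is joined to C1 by a single bond. C1 has three neighbours: N9, the oxygen of the trifluoromethoxy group, and C6, to which it is doubly bonded. That oxygen links C1 to a carbon bearing three fluorines. C6 is a methylene end with two hydrogens and no other substituent. C2 and C6 are the two termini of the chain, and they are the atoms that must be joined for a ring to close. The one bond that forms is C2-C6, and no bond breaks as drawn. The remaining changes are changes of order. C2-N5 is a triple bond in the reactant and a double bond in the product. N9-C1 rises to a double bond. C1-C6 drops to a single bond. The product is a neutral five-membered ring of three carbons and two nitrogens, with the formal charges of N5 and N9 gone. In this ring C6 is a methylene carbon bonded to both C1 and C2, C1 bears the trifluoromethoxy group, and C2 bears the methyl group. In this class one molecule passes through the saddle point; level, geometries and harmonic frequencies: B3LYP-D3(BJ)/def2-SVP; an ideal gas, 298.15 K, 1 atm; barriers count from the reactant at its lowest located minimum. A Gibbs free energy of activation adds to the electronic barrier the changes in zero-point energy, thermal enthalpy and, times minus the temperature, entropy. 18.3 kcal/mol in electronic energy, 19.3 kcal/mol in free energy: a correction of +1.0 kcal/mol. One molecule keeps its translation and nearly all its rotation: the entropy term alone comes to +2.2 kcal/mol. 99 reactions counted for the class: a median correction of +0.7 kcal/mol, four in five between -0.1 kcal/mol and +1.2 kcal/mol; here it lies inside that range. For a further reaction of the class: its electronic barrier plus 0.7 kcal/mol, margin 0.8 kcal/mol: enough in at least four of five counted reactions. For this reaction the sum is 19.0 kcal/mol, the computed barrier 19.3 kcal/mol: a gap of 0.3 kcal/mol, inside the margin.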